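`C1CC(/[N:7]=[CH:4]/[C:1]2=[C:9]([CH3:6])CCC2)C1>>C1CC([NH:7]/[CH:4]=[C:1]2/CCC[C:9]2=[CH2:6])C1`

`Fc1cccc(/[N:7]=[CH:4]/[C:1]2=[C:9]([CH3:6])CCC2)c1>>Fc1cccc([NH:7]/[CH:4]=[C:1]2/CCC[C:9]2=[CH2:6])c1`

The two reactions shown share their class: either one, taken from left to right as drawn, is a [1,5] sigmatropic shift of hydrogen from a methyl group, cis to the imine carbon and facing the lone pair of nitrogen, to the nitrogen of a 1-azadiene, giving a dienamine.

The cyclobutyl member and the 3-fluorophenyl member share a five-membered carbon ring, present on both sides of each reaction. On the left-hand side of either member, a carbon-carbon double bond joins two neighbouring atoms of that ring; one of them carries a methyl group, and the other carries a one-carbon side chain doubly bonded to nitrogen. In labels, C9 carries the methyl carbon C6 with its hydrogen H6, C1 carries the imine carbon C4, and C4 is doubly bonded to N7. On the right-hand side stands the dienamine: C6 is a terminal methylene carbon doubly bonded to C9, C4 is doubly bonded to C1, and N7 carries the former H6. The right-hand side has the N7-H6 bond, which the left-hand side lacks, and the C6-H6 bond is gone. C6-C9 rises to a double bond, and C1-C4 rises to a double bond. C1-C9 drops to a single bond, and C4-N7 drops to a single bond.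

The one group that is changed is a ring. In the cyclobutyl member it is a saturated four-membered carbon ring. In the 3-fluorophenyl member it is a benzene ring with fluorine meta to the point of attachment. On both sides of each reaction, the group is bonded through a ring carbon directly to N7, an atom whose bonds change, and in the 3-fluorophenyl member the fluorine stands four bonds from N7.

Gas phase and electronic energy are common to the four reaction energies; structures are not part of the comparison: reactants and products are those optimised at B3LYP-D3(BJ)/def2-SVP for both levels; a reaction energy is, for both members, the difference between the reactant and the product, each at its lowest located minimum, left-hand side subtracted from right-hand side; lower means further towards the negative; at 1.0 kcal/mol or less apart, two reaction energies are too close to call. The reaction energies at B3LYP-D3(BJ)/def2-SVP are 6.7 kcal/mol (the cyclobutyl member) and 4.6 kcal/mol (the 3-fluorophenyl member): a difference of 2.1 kcal/mol, and the 3-fluorophenyl member lies lower. The cyclobutyl member's reaction energy at B3LYP-D3(BJ)/def2-TZVP amounts to 7.3 kcal/mol, the 3-fluorophenyl member's to 5.9 kcal/mol; the 3-fluorophenyl member's reaction energy is the lower of the two, by 1.4 kcal/mol. The difference, the 3-fluorophenyl member's reaction energy less the cyclobutyl member's, is itself a reaction energy: that of a formal exchange, the 3-fluorophenyl member's reaction run forwards and the cyclobutyl member's run backwards. As the level changes, the cyclobutyl member's reaction energy shifts by +0.6 kcal/mol, the 3-fluorophenyl member's by +1.3 kcal/mol: the difference goes from -2.1 kcal/mol to -1.4 kcal/mol, a change of 0.7 kcal/mol. For 161 counted pairs from 134 reactions of the class, 0.4 kcal/mol is the median size of a difference's change, 0.4 kcal/mol that of a reaction energy's shift; in eight pairs out of ten the change is 1.1 kcal/mol or less; a lower member can be named at B3LYP-D3(BJ)/def2-SVP in 106 pairs: at B3LYP-D3(BJ)/def2-TZVP the same member is lower in 95, the other in none, and the call is too close in 11; this pair was itself counted for the class. For one more pair from the class, take the difference as it stands at B3LYP-D3(BJ)/def2-SVP and use that value at B3LYP-D3(BJ)/def2-TZVP: eight pairs out of ten stay within 1.1 kcal/mol; the lower member stays the lower in 95 of 106 pairs that can be ranked; for a single reaction energy the median shift, 0.4 kcal/mol, is not above the 0.4 kcal/mol by which a difference changes; the accuracy of either level is not what these counts test. For this pair the rule is off by 0.7 kcal/mol, a miss within the 1.1 kcal/mol that covers eight pairs in ten; and the 3-fluorophenyl member keeps the lower reaction energy from B3LYP-D3(BJ)/def2-SVP to B3LYP-D3(BJ)/def2-TZVP.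

How often such an estimate holds was counted on some computed cases of the class; for further cases it may hold less often.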